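`CO[B:4](OC)[C@@H:1]1[CH:2]=[CH:5][C:7](C(C)C)=[CH:9]1`

The bonds to be made and broken are B4-C2 and B4-C1, in the reaction `CO[B:4](OC)[C@@H:1]1[CH:2]=[CH:5][C:7](C(C)C)=[CH:9]1>>CO[B:4](OC)[C@H:2]1[CH:1]=[CH:9][C:7](C(C)C)=[CH:5]1`. As drawn, from left to right, this step is a [1,5]-sigmatropic shift of a boryl group around a cyclopentadiene ring. The two sides of this step are mirror images of one molecule, which a drawing without stereo marks does not show: the step is degenerate. The reactant has a ring of five carbon atoms, C1, C2, C5, C7 and C9, with a dimethoxyboryl group attached: boron B4 carries two methoxy groups and is bonded to C1. C1 is the one saturated ring carbon, and it bears B4 and a hydrogen. Its ring neighbours are C2 and C9. C2 carries a hydrogen and is double-bonded to C5; C9 carries a hydrogen and is double-bonded to C7. C7 bears an isopropyl group, and C5 bears a hydrogen. Boron passes from C1 to its ring neighbour C2: B4-C2 forms and B4-C1 breaks. C2-C5 drops to a single bond, and C7-C9 drops to a single bond. C1-C9 rises to a double bond, and C5-C7 rises to a double bond. In the product, C2 is the saturated ring carbon, bearing B4 and a hydrogen. Both barriers are electronic energies in the gas phase, counted from the reactant at its lowest located minimum, on geometries from B3LYP-D3(BJ)/def2-SVP. +0.5 kcal/mol: by so much this step's barrier moves from B3LYP-D3(BJ)/def2-SVP, 13.7 kcal/mol, to ωB97M-V/def2-TZVP, 14.2 kcal/mol. The median move among 92 steps of its class computed alike is -0.7 kcal/mol; the middle eight tenths reach from -2.2 kcal/mol to +0.2 kcal/mol: this step lies over the upper end of that span. A median move of -0.7 kcal/mol is less than the scatter around it: the allowance counts for more than the median; take the barrier at B3LYP-D3(BJ)/def2-SVP of a next step computed alike and add the median of its class; the barrier at ωB97M-V/def2-TZVP should lie within 1.5 kcal/mol of that: the sum lay that near in eight of ten or more of the steps counted. The bare distance between this step's two barriers is 0.5 kcal/mol; once the median is added the distance is 1.2 kcal/mol (the sum: 13.0 kcal/mol): within the allowance; for this one step adding the median widens the miss; the allowance is the longer of the span's two sides from the median, so a step beyond the end nearer the median can still lie within the allowance. This step belongs to the 92 steps counted.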